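Two bonds have to be made in `[CH:3]#[N+:2][NH-:1].CC(=O)c1ccc(C[C:7]#[CH:5])cc1>>CC(=O)c1ccc(C[c:7]2[cH:3][n:2][nH:1][cH:5]2)cc1`, C3-C7 and N1-C5, and none has to be broken outright. The step drawn here, read from left to right, is a 1,3-dipolar cycloaddition of a nitrile imine to an alkyne.

What does the three-atom partner bring? In `[CH:3]#[N+:2][NH-:1]` the chain runs from C3 through N2 to N1. C3 bears one hydrogen and is joined to N2 by a triple bond. N2 carries the formal positive charge. N1 bears one hydrogen and the formal negative charge, and a single bond joins it to N2. The two ends of this chain, C3 and N1, are the atoms that take up new bonds.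

What does the alkyne bring? In `[CH:5]#[C:7]Cc1ccc(C(C)=O)cc1` the triple bond C7-C5 stands at the end of a side chain. C5 bears one hydrogen. C7 bears a methylene group, and that methylene group is joined to a benzene ring with an acetyl group at the para position.

Which end meets which? C3 bonds to C7, the carbon with the methylene group, and N1 bonds to C5, the carbon with the hydrogen. At the saddle point the reacting atoms form a ring of five atoms.

What is new in the product? `CC(=O)c1ccc(C[c:7]2[cH:3][n:2][nH:1][cH:5]2)cc1` holds a neutral ring of five atoms, closed by C3-C7 and N1-C5. C3-N2 and C7-C5, drawn as triple bonds on the left, are ring bonds on the right. C3, N1 and C5 each bear a hydrogen, and C7 bears the methylene group.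

Both barriers are electronic energies in the gas phase, counted from the complex of the two partners, on geometries from B3LYP-D3(BJ)/def2-SVP. +1.1 kcal/mol: by so much this step's barrier moves from B3LYP-D3(BJ)/def2-SVP, 14.0 kcal/mol, to ωB97M-V/def2-TZVP, 15.1 kcal/mol. For that change the class's median is +1.7 kcal/mol over 121 steps computed alike; eight of ten lie between +0.7 kcal/mol and +2.5 kcal/mol; this step lies inside that span. For a next step computed alike, put the ωB97M-V/def2-TZVP barrier at the B3LYP-D3(BJ)/def2-SVP barrier plus the class's median, allowance 1.0 kcal/mol: eight of ten or more of the counted steps lay inside. Before anything is added, this step's two barriers stand 1.1 kcal/mol apart; after the median is added the sum, 15.7 kcal/mol, stands 0.6 kcal/mol away, within the allowance. This step is one of the 121 steps counted.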